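Let us begin with what the board shows: `C/[N+:2]([CH2-:8])=[CH:3]\[C:9](C)=O.C[C:7]#[C:4]CC#N>>C[N:2]1[CH2:8][C:4](CC#N)=[C:7](C)[C@@H:3]1[C:9](C)=O`. In the partner `C/[N+:2]([CH2-:8])=[CH:3]\[C:9](C)=O`, C3 carries an acetyl group, N2 carries a methyl group, and C8 is a bare methylene end. In the alkyne `C[C:7]#[C:4]CC#N`, C7 carries a methyl group and C4 carries the cyanomethyl group. We have two bonds to make, C3-C7 and C8-C4. The product `CC(=O)[C@H]1C(C)=C(CC#N)CN1C` is a five-membered ring with one nitrogen in it.

Now we make one change and leave everything else on the board alone. We wipe the cyanomethyl group off C4 and write a 3-furyl group there, which gives the alkyne `C[C:7]#[C:4]c1ccoc1` and the product `C[C:9](=O)[C@@H:3]1[C:7](C)=[C:4](c2ccoc2)[CH2:8][N:2]1C`. The change sits directly on an atom that gains a bond. In the new member the furan ring is attached to C4 itself, and in the first member a methylene unit stands between C4 and the cyano group.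

From these structures the forecaster reasoned that the furan ring would share the electronic change at C4. It reasoned that part of the conjugation in the product would already be felt at the transition state. The forecaster judged that the methylene unit would insulate the cyano group from C4. The forecaster expected the 3-furyl member to have the lower barrier, and it guessed a definite size for the gap.

What follows is electronic energy at ωB97M-V/def2-TZVP on geometries from B3LYP-D3(BJ)/def2-SVP in the gas phase, with each barrier counted from the separated molecules, wherever nothing else is named. The blind forecast that the 3-furyl member would have the lower barrier does not hold: the barrier in electronic energy above the separated molecules at ωB97M-V/def2-TZVP//B3LYP-D3(BJ)/def2-SVP in the gas phase for the 3-furyl member, 7.0 kcal/mol, is higher than that for the cyanomethyl member, 4.8 kcal/mol. On the margin between the two, the blind forecast of 2.0 kcal/mol for the gap by which the 3-furyl member would lie below the other, both barriers taken in electronic energy above the separated molecules at ωB97M-V/def2-TZVP//B3LYP-D3(BJ)/def2-SVP in the gas phase, came out 4.2 kcal/mol too large. Read from one member to the other, the barrier in electronic energy above the separated molecules at ωB97M-V/def2-TZVP//B3LYP-D3(BJ)/def2-SVP in the gas phase of the 3-furyl member lies 2.2 kcal/mol above that of the cyanomethyl member. One further pair of barriers belongs on the board: the barrier in electronic energy above the separated molecules at B3LYP-D3(BJ)/def2-SVP in the gas phase for the cyanomethyl member, 1.3 kcal/mol, is lower than that for the 3-furyl member, 4.3 kcal/mol.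

Now we turn to the two transition states. By bond order is meant the Wiberg bond order in the IAO basis, by charge the IAO charge, at B3LYP-D3(BJ)/def2-SVP. We stay with the changed carbon and ask about C8-C4, the bond that C4 makes, and about the charges on the reacting carbons. The two members are about the same in the C8-C4 distance, the charge on C3, the charge on C8, the charge on C7 and the charge on C4, all at the transition state.

Then we cross to the other new bond, C3-C7, which joins the carbon bearing the acetyl group to the carbon bearing the methyl group. C3-C7 at the transition state of the cyanomethyl member, 2.53 Å, is longer than that bond at the transition state of the 3-furyl member, 2.45 Å. We write the two bonds of each member next to each other. C8-C4 at the transition state of the cyanomethyl member, 2.27 Å, is shorter than C3-C7, 2.53 Å. In the other column, C3-C7 at the transition state of the 3-furyl member, 2.45 Å, is longer than C8-C4, 2.28 Å. At the transition state of the 3-furyl member, C8-C4 and C3-C7 are about equally far along. Looking along the whole path, the transition state is early in both members.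

We still have to see where the step ends. At the far end of the path, the reaction energy in electronic energy between the separate, relaxed molecules of the two sides at ωB97M-V/def2-TZVP//B3LYP-D3(BJ)/def2-SVP in the gas phase for the cyanomethyl member, -76.5 kcal/mol, is lower than that for the 3-furyl member, -74.3 kcal/mol.

Does the C3-C7 distance go with the barrier in this pair?

In this pair the lower barrier in electronic energy above the separated molecules at ωB97M-V/def2-TZVP//B3LYP-D3(BJ)/def2-SVP in the gas phase goes with the longer C3-C7 distance at the transition state.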